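`[CH:3]#[N+:6][CH2-:1].C[N:4](C)/[CH:5]=[CH:2]/C=O`

Two bonds have to be made: C3-C2 forms and C1-C5 forms. No bond of either molecule is broken outright.

What are the molecules? One is `[CH:3]#[N+:6][CH2-:1]`, a chain of three heavy atoms, with the methylene carbon C1 carrying the formal negative charge, N6 in the middle carrying the positive one, and C3 at the other end. The second is `C[N:4](C)/[CH:5]=[CH:2]/C=O`, in which the double bond C2-C5 has the dimethylamino nitrogen N4 on C5 and the aldehyde group on C2.

What comes out? The product is `C[N:4](C)[C@H:5]1[CH2:1][N:6]=[CH:3][C@@H:2]1C=O`. C1 is now joined to C5 and C3 to C2, so a ring closes. It has five members: C1, N6, C3, C2 and C5. In the drawing C2-C5 drops to a single bond, C3-N6 drops from a triple to a double bond, and the formal charges on N6 and C1 are gone. The amino group and the aldehyde group stay on neighbouring ring carbons.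

The drawings leave several things open. Does the ring close in one go, or is there a stop on the way? Where on the path does the transition state lie? How high is it? And how do C3-C2 and C1-C5 stand at the top and at the product end?

Some conventions are needed to read the answers. Throughout, charges are IAO charges and bond orders are Wiberg bond orders in the IAO basis. As for the energies, energies are given in electronic energy at B3LYP-D3(BJ)/def2-SVP in the gas phase, unless something else is named, and a barrier is counted from the complex of the two partners.

The question of a stop on the way comes up at once, since it decides how many summits there are to look for. In the calculation, the path has a single stage. At the saddle point, the aldehyde carbonyl group is s-cis to the reacting double bond C2-C5.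

Where does that one summit lie? Judged by how far the bond changes have come, the transition state is early.

What is there to see in the molecule at the summit? The two carbon-carbon contacts between the partners are the things to watch, each with its distance and its bond order. Following the computed path from the reactant end, at 35% of the stretch of the path in which the bonds change the electronic energy at B3LYP-D3(BJ)/def2-SVP in the gas phase is 17.5 kcal/mol above the complex of the two partners, with C3-C2 at 2.44 Å (bond order 0.22), C1-C5 at 2.26 Å (0.33).

How high is the summit, then, and does a second method change the value? The optimised saddle point stands for a barrier of 17.5 kcal/mol in electronic energy above the complex of the two partners at B3LYP-D3(BJ)/def2-SVP in the gas phase. A single-point energy on the same geometry yields a barrier of 17.9 kcal/mol in electronic energy above the complex of the two partners at ωB97M-V/def2-TZVP//B3LYP-D3(BJ)/def2-SVP in the gas phase.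

When does each contact reach the midpoint of its change? For one of them, C1-C5 is half changed at 45% of the stretch of the path in which the bonds change. For the other, C3-C2 is half changed at 57% of that stretch.

What remains is the product end of the path. The things to look at there are again the two contacts, now as ring bonds, and the energy counted against the starting complex. Close to the end of the stretch, at 98% of the stretch of the path in which the bonds change the electronic energy at B3LYP-D3(BJ)/def2-SVP in the gas phase is 32.9 kcal/mol below the complex of the two partners, with C3-C2 at 1.70 Å (bond order 0.88), C1-C5 at 1.61 Å (0.93).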